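Start with the drawing: `C[C:6](=[CH2:4])[O:1][CH2:9]/[CH:3]=[CH:8]/c1cccc(F)c1>>C[C:6]([CH2:4][C@H:8](c1cccc(F)c1)[CH:3]=[CH2:9])=[O:1]`. The atoms that react carry few groups, and they are easy to read. C6 holds a methyl group and O1, and it is double bonded to the bare methylene C4. O1 is joined to the methylene C9, C9 to C3, and C3 is double bonded to C8. C8 carries the aryl ring, a phenyl with fluorine in the meta position.

Reading across the arrow, C4-C8 forms and O1-C9 breaks. C6-O1 rises to a double bond, C4-C6 drops to a single bond, C9-C3 rises to a double bond and C3-C8 drops to a single bond. The step drawn here, read from left to right, is a Claisen-type [3,3]-sigmatropic rearrangement of an allyl vinyl or allyl aryl ether, sulfide or amine. At the transition state the reacting atoms form a ring of six atoms, a chair.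

From these structures the forecaster reasoned that the methyl group on C6 would ease the step a little. The forecaster expected the ring on C8 to lose its conjugation with the alkene. It reasoned that the same ring could steady partial radical or cationic character at that end. The forecaster judged that these effects should roughly cancel, so it expected a barrier close to that of a simple allyl vinyl ether. For the overall change, the forecaster reasoned that trading a carbon-oxygen single bond and a carbon-carbon double bond for a carbon-carbon single bond and a carbon-oxygen double bond should pay off clearly. It reasoned that the lost conjugation and the new branched centre at C8 would take back part of that gain.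

To fix the terms, unless something else is named, barriers are counted from the reactant at its lowest located minimum and given in electronic energy, in the gas phase, at ωB97M-V/def2-TZVP//B3LYP-D3(BJ)/def2-SVP. The calculation arrives at a barrier that comes to 32.7 kcal/mol above the reactant at its lowest located minimum, in electronic energy at ωB97M-V/def2-TZVP//B3LYP-D3(BJ)/def2-SVP in the gas phase. Concerning the barrier, the blind forecast of 28.0 kcal/mol for the barrier in electronic energy above the reactant at its lowest located minimum at ωB97M-V/def2-TZVP//B3LYP-D3(BJ)/def2-SVP in the gas phase came out 4.7 kcal/mol too low. The minimum at the reactant end of the path is a starting point of its own, and from it the step shows a barrier that comes to 28.8 kcal/mol above the minimum at the reactant end of the path, in electronic energy at ωB97M-V/def2-TZVP//B3LYP-D3(BJ)/def2-SVP in the gas phase.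

Next comes the method. Keeping the structures of the saddle point and of the minima on both sides as B3LYP-D3(BJ)/def2-SVP gave them, the barrier in electronic energy above the reactant at its lowest located minimum in the gas phase is 27.5 kcal/mol at B3LYP-D3(BJ)/def2-SVP, 25.6 kcal/mol at B3LYP-D3(BJ)/def2-TZVP, 30.8 kcal/mol at PBE0-D3(BJ)/def2-SVP, 34.5 kcal/mol at ωB97X-D/def2-SVP and 32.7 kcal/mol at ωB97M-V/def2-TZVP. Measured against the geometry's own level, from B3LYP-D3(BJ)/def2-SVP to B3LYP-D3(BJ)/def2-TZVP//B3LYP-D3(BJ)/def2-SVP the barrier, counted from the reactant at its lowest located minimum, falls by 1.9 kcal/mol; both barriers are in electronic energy in the gas phase. On the same yardstick, from B3LYP-D3(BJ)/def2-SVP to PBE0-D3(BJ)/def2-SVP//B3LYP-D3(BJ)/def2-SVP the barrier, counted from the reactant at its lowest located minimum, rises by 3.3 kcal/mol; both barriers are in electronic energy in the gas phase. Likewise, from B3LYP-D3(BJ)/def2-SVP to ωB97X-D/def2-SVP//B3LYP-D3(BJ)/def2-SVP the barrier, counted from the reactant at its lowest located minimum, rises by 7.0 kcal/mol; both barriers are in electronic energy in the gas phase.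

Solvent comes last. For acetonitrile, at B3LYP-D3(BJ)/def2-SVP, in electronic energy, a conductor-like polarizable continuum model of acetonitrile in place of the gas phase lowers the barrier, counted from the reactant at its lowest located minimum, by 1.7 kcal/mol. At B3LYP-D3(BJ)/def2-SVP, in electronic energy, the SMD (solvation model based on density) continuum model of acetonitrile in place of the gas phase moves the barrier, counted from the reactant at its lowest located minimum, by 0.9 kcal/mol: the two values count as about the same. For toluene, at B3LYP-D3(BJ)/def2-SVP, in electronic energy, a conductor-like polarizable continuum model of toluene in place of the gas phase moves the barrier, counted from the reactant at its lowest located minimum, by 0.9 kcal/mol: the two values count as about the same. At B3LYP-D3(BJ)/def2-SVP, in electronic energy, the SMD (solvation model based on density) continuum model of toluene in place of the gas phase moves the barrier, counted from the reactant at its lowest located minimum, by 0.3 kcal/mol: the two values count as about the same.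

That leaves where the step leads. The step has a -18.9 kcal/mol reaction energy between the minima at the two ends of the path, in electronic energy at ωB97M-V/def2-TZVP//B3LYP-D3(BJ)/def2-SVP in the gas phase. The path shows a -16.2 kcal/mol reaction energy between the minima at the two ends of the path, in electronic energy at B3LYP-D3(BJ)/def2-SVP in the gas phase. The step also has a -17.2 kcal/mol reaction energy between the reactant and the product, each at its lowest located minimum, in electronic energy at ωB97M-V/def2-TZVP//B3LYP-D3(BJ)/def2-SVP in the gas phase. The blind forecast of -18.0 kcal/mol for the reaction energy in electronic energy between the reactant and the product, each at its lowest located minimum at ωB97M-V/def2-TZVP//B3LYP-D3(BJ)/def2-SVP in the gas phase came out 0.8 kcal/mol too low, which counts as a hit.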